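Two bonds have to be made in this reaction, `Fc1c(F)c(F)c([C:3]([CH:1]=[C:10]=[O:2])=[O:6])c(F)c1F.[CH:4]#[CH:5]>>Fc1c(F)c(F)c(-[c:3]2[cH:1][c:10](=[O:2])[cH:5][cH:4][o:6]2)c(F)c1F`, and they are O6-C4 and C10-C5; every other change is one of bond order, so the list of bonds to break is empty. As drawn, from left to right, this step is a [4+2] cycloaddition of an alpha-oxoketene with an alkyne to a 4H-pyran-4-one.

What do you have on the left? The ketene partner, `[O:2]=[C:10]=[CH:1][C:3](=[O:6])c1c(F)c(F)c(F)c(F)c1F`, is built on a short chain of three carbons. C3 is a ketone carbon: it carries O6 and a pentafluorophenyl ring, whose five remaining ring carbons each bear a fluorine. C1 is the middle carbon, with one hydrogen, and it links C3 to C10. C10 is the ketene carbon, double-bonded to C1 and to O2. Read from end to end, O6, C3, C1 and C10 form the four-atom stretch of this partner, with O6 and C10 as its two termini.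

And the other partner? It is ethyne, `[CH:4]#[CH:5]`, in which C4 and C5 are joined by a triple bond and each carries one hydrogen. It has no substituent at all.

Where does each end of the ethyne go? C4 is the carbon that takes O6, and C5 is the carbon that takes C10. What happens to the bonds in between? O6-C3 drops to a single bond, C3-C1 rises to a double bond, and C1-C10 drops to a single bond. C4-C5, a triple bond in ethyne, stands as a double bond in the product.

The product, `[O:2]=[c:10]1[cH:5][cH:4][o:6][c:3](-c2c(F)c(F)c(F)c(F)c2F)[cH:1]1`, has one new six-membered ring, in which O6 is the ring oxygen. C3 bears the pentafluorophenyl ring, C10 bears O2 as the ring's carbonyl oxygen, and C1, C4 and C5 each bear one hydrogen.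

The geometries come from B3LYP-D3(BJ)/def2-SVP; the barriers, electronic energies in the gas phase, count from the separated molecules. The barrier of this step: 14.0 kcal/mol at B3LYP-D3(BJ)/def2-SVP; 17.0 kcal/mol at B3LYP-D3(BJ)/def2-TZVP; the move, +3.0 kcal/mol. Of its class 47 steps are computed alike: for them that move has a median of +3.4 kcal/mol, and eight of ten lie between +2.9 kcal/mol and +4.1 kcal/mol: this step lies inside that span. What to allow for on a next step of this class computed alike: 0.7 kcal/mol around the barrier at B3LYP-D3(BJ)/def2-SVP with the class's median added, as in eight of ten or more of these steps. On this step itself 14.0 kcal/mol with the median added gives 17.4 kcal/mol, 0.4 kcal/mol from the 17.0 kcal/mol at B3LYP-D3(BJ)/def2-TZVP: within that allowance.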